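Notes to self on one step. What the forecaster could see: the structures, which bonds change, the level, the medium and what was asked. What it could not see: any energy, any length, any bond order, any charge.

The reaction as drawn:

`[BH3-:5][NH3+:7].FC(F)(F)[C:6](C1CCCC1)=[O:2]>>[BH2:5][NH2:7].FC(F)(F)[C@@H:6](C1CCCC1)[OH:2]`

The step drawn here, read from left to right, is a transfer of two hydrogens from an amine borane to a carbonyl group.

Partner A is `[BH3-:5][NH3+:7]`, which bears H5, H7, B5 and N7, and partner B is `[O:2]=[C:6](C1CCCC1)C(F)(F)F`, which bears O2 and C6.

Reading the drawing first. In partner A, B5 is bonded to N7, H5 stands on B5 and H7 stands on N7, with a formal minus on boron and a formal plus on nitrogen. In partner B, C6 carries O2, the trifluoromethyl group and the cyclopentyl ring. Two bonds form, H7-O2 and H5-C6, and two break, H7-N7 and B5-H5. C6-O2 drops to a single bond.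

The forecaster reasoned that the trifluoromethyl group would make C6 a strong acceptor for the hydride. It expected B5-H5 to be only moderately stretched at the saddle point. It thought that boron in the anionic borane unit should give up H5 at low cost. The forecaster argued that the same group would make O2 a poor base. It expected the proton on N7 to wait until C6 had gained negative charge, so H7-N7 should stay close to its resting length. The saddle point should have the hydride partway across and the proton transfer barely started, and the forecaster concluded that the overall position should be central. It expected the trifluoromethyl group to keep the barrier under that of an unactivated ketone, while the cost of organizing the cyclic arrangement should raise it somewhat.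

Now the calculation, one bond at a time. Start with H7-N7. The path takes this bond from H7-N7 at 1.03 Å at the reactant end of the path to H7-N7 at 1.12 Å at the transition state. The forecast of 1.18 Å for H7-N7 is 0.06 Å longer than the calculated value and counts as a hit.

The other breaking bond is B5-H5. Here the path runs from B5-H5 at 1.23 Å at the reactant end of the path to B5-H5 at 1.36 Å at the transition state. The forecast of 1.38 Å for B5-H5 is 0.02 Å longer than the calculated value and counts as a hit.

Then the receiving side, on partner B. The saddle point has H7-O2 at 1.43 Å and H5-C6 at 1.42 Å. The new bonds settle at H7-O2 at 0.97 Å at the product end of the path and H5-C6 at 1.11 Å.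

Lengths alone leave open how far each bond has come, so on to bond orders. The bond orders are of Wiberg's kind, in the IAO basis and the charges are IAO charges, at B3LYP-D3(BJ)/def2-SVP. The bond order of H7-O2 at the transition state, 0.24, is smaller than that of H5-C6, 0.39, and the bond order of H7-N7 at the transition state, 0.65, is larger than that of B5-H5, 0.53. The heavy-atom frame has a bond order of 1.40 for C6-O2 at the transition state and a bond order of 0.89 for B5-N7.

As shares of the whole change, the two breaking bonds come first. H7-N7 has made 26% of its change in bond order, and B5-H5 has made 44% of its change in bond order. The forming pair comes next: H7-O2 has made 26% of its change in bond order, and H5-C6 has made 41% of its change in bond order. At the transition state, B5-H5 is further along than H7-N7. The four forming and breaking bonds have made 34% of their change in bond order on average at the transition state. The blind forecast that the transition state would be central does not hold: this is an early transition state. Along the path the bonds change in one stage, and along the path H7-O2 and H7-N7 change together.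

Charges, each atom at both points. Boron carries -0.34 e on B5 at the reactant end of the path and -0.17 e on B5 at the transition state. The carbonyl oxygen carries -0.40 e on O2 at the reactant end of the path and -0.54 e on O2 at the transition state.

Next, what it costs to reach this geometry. The level is ωB97M-V/def2-TZVP//B3LYP-D3(BJ)/def2-SVP in the gas phase and the energies are given in free energy (low modes after Grimme, 1 M), unless something else is named; a barrier is counted from the complex of the two partners. The electronic distortion energy of partner A at B3LYP-D3(BJ)/def2-SVP in the gas phase, 16.3 kcal/mol, is larger than that of partner B, 13.7 kcal/mol. Opposite that stands an electronic interaction energy of -36.5 kcal/mol between the two distorted partners at the transition state at B3LYP-D3(BJ)/def2-SVP in the gas phase.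

The frontier orbitals are worth noting too. The gap from the HOMO of partner A to the LUMO of partner B at B3LYP-D3(BJ)/def2-SVP, 5.8 eV, is smaller than the gap from the HOMO of partner B to the LUMO of partner A at B3LYP-D3(BJ)/def2-SVP, 7.8 eV.

The step as a whole comes to a reaction energy of -22.8 kcal/mol in free energy (low modes after Grimme, 1 M) between the minima at the two ends of the path at ωB97M-V/def2-TZVP//B3LYP-D3(BJ)/def2-SVP in the gas phase.

Last, the height of the saddle point. The barrier in free energy (low modes after Grimme, 1 M) above the complex of the two partners in the gas phase, always with the saddle point and the minima on both sides as optimised at B3LYP-D3(BJ)/def2-SVP, comes to 5.8 kcal/mol at B3LYP-D3(BJ)/def2-SVP, 9.9 kcal/mol at B3LYP/6-31G(d), 7.5 kcal/mol at B3LYP-D3(BJ)/def2-TZVP, 4.3 kcal/mol at PBE0-D3(BJ)/def2-TZVP and 9.3 kcal/mol at ωB97M-V/def2-TZVP. The blind forecast of 21.0 kcal/mol for the barrier in free energy (low modes after Grimme, 1 M) above the complex of the two partners at ωB97M-V/def2-TZVP//B3LYP-D3(BJ)/def2-SVP in the gas phase lies 11.7 kcal/mol over the calculated value.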